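Which bonds change when these two molecules meet, `FC(F)(F)[C:2]([CH:7]=[C:10]=[O:4])=[O:5].FC(F)(F)[C:1]#[CH:3]>>FC(F)(F)[c:2]1[cH:7][c:10](=[O:4])[cH:3][c:1](C(F)(F)F)[o:5]1`, and how far along its path does the saddle point of this step lie?

Two bonds have to be made, O5-C1 and C10-C3, and as drawn no bond has to be broken outright. Everything else is a change of order among bonds that stay in place. As drawn, from left to right, this step is a [4+2] cycloaddition of an alpha-oxoketene with an alkyne to a 4H-pyran-4-one.

Take the partners one at a time. The alpha-oxoketene is `[O:4]=[C:10]=[CH:7][C:2](=[O:5])C(F)(F)F`. Read along its chain: a trifluoromethyl group sits on C2, C2 carries O5 as a ketone oxygen, C2 is joined to C7, C7 bears one hydrogen, and C7 is doubly bonded to C10, which is doubly bonded in turn to O4. So the reacting stretch runs O5, C2, C7, C10: four atoms, with an oxygen at one end and the ketene carbon at the other. The alkyne is `[CH:3]#[C:1]C(F)(F)F`. Its triple bond joins C1 and C3; C1 bears another trifluoromethyl group and C3 bears one hydrogen.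

Now match the ends. O5 goes to C1, the alkyne carbon with the trifluoromethyl group, and C10 goes to C3, the alkyne carbon with the hydrogen. O5-C1 forms, C10-C3 forms, and a ring closes. Count its atoms in the drawn product, `[O:4]=[c:10]1[cH:7][c:2](C(F)(F)F)[o:5][c:1](C(F)(F)F)[cH:3]1`: O5, C2, C7, C10, C3 and C1, six atoms.

Around that ring the bonds rearrange. O5-C2 drops to a single bond, and O5 becomes a ring oxygen with C2 and C1 as its neighbours. C2-C7 rises to a double bond. C7-C10 drops to a single bond. C1-C3, triple in the alkyne, is a double bond in the product. O4 stands outside the ring on C10 as a carbonyl oxygen.

Last, look at what the reacting atoms carry. On the side of the new O5-C1 bond, a trifluoromethyl group stands on C1 and another on C2, the neighbour of O5. On the side of the new C10-C3 bond, C3 bears its hydrogen, C10 bears O4, and C7, the neighbour of C10, bears a hydrogen.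

How far a bond has come means the share that it has made of its change in Wiberg bond order between the path's two ends; energies are electronic, at B3LYP-D3(BJ)/def2-SVP, in the gas phase, counted from the complex of the two partners. This step's barrier is 20.4 kcal/mol and its reaction energy -58.8 kcal/mol. The saddle point has O5-C1 at 2.12 Å (bond order 0.21) and C10-C3 at 2.14 Å (bond order 0.29). The 102 steps of its class, computed alike, have a median of 24% for how far the two forming bonds have come at the saddle point, and eight of ten lie between 15% and 27%; here it is 24% on the mean: this step lies inside that span. Halved at the median of their reaction energies, -58.8 kcal/mol, these steps show a median of 21% at the saddle points of the more downhill half and of 26% in the other half: in this class the bonds have come less far at the saddle points of the more downhill steps; this step is of the more downhill half. Three classes computed alike, in the order of their median reaction energies, each with that median and with the median of how far the bonds have come at its saddle points: this step's class, 102 steps: -58.8 kcal/mol, 24%; a [3,3]-sigmatropic rearrangement of an allylic cyanate or thiocyanate to an isocyanate or isothiocyanate, 162 steps: -29.8 kcal/mol, 38%; a four-centre elimination of a hydrogen halide, 30 steps: +14.2 kcal/mol, 50%. Of every 100 steps of this step's class 0 have the bond in O5-C1's place further along at the saddle point, 81 the one in C10-C3's place, and in 19 the two are level or no call can be made; for this step no call can be made. A next step of this step's class has 9 points to allow for around the class's median: eight of ten or more of its steps keep within that; less far the more downhill that next step is.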